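`N/[C:6](O)=[C:1](\N)C[C:5](=O)[OH:8]`

Which bonds have to be made and broken among C1, C5, C6 and O8 in this step, `N/[C:6](O)=[C:1](\N)C[C:5](=O)[OH:8]>>N[C:6](O)([OH:8])[C:1]1(N)C[C:5]1=O`? The class of this step gathers steps that start from one molecule, drawn from a public data set and recomputed alike, in each of which, as here, a carbon-carbon bond forms, a carbon-oxygen bond forms, a carbon-oxygen bond breaks and a carbon-carbon double bond becomes a single bond. Of a structure only the changing bonds, and which of them have an atom in common, decide on membership; 10 non-hydrogen atoms is the largest member's size.

What are you looking at in the reactant? It is a single molecule, a carboxylic acid with a carbon-carbon double bond in its chain. C6 and C1 are the two ends of that double bond. C6 carries an amino group and a hydroxyl group, while C1 carries an amino group and a methylene group. That methylene group leads on to C5, the carbon of the acid group, and C5 holds a carbonyl oxygen and the hydroxyl oxygen O8.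

What has to happen at these atoms? C5-C1 forms, linking the acid carbon to C1. C6-O8 forms, handing the hydroxyl oxygen over to C6, and C5-O8 breaks. C6-C1 drops to a single bond. Where does that put the reacting atoms at the saddle point? C1, C5, O8 and C6 form a ring of four atoms there.

And what do you get? The product is a cyclopropanone, with a new three-membered ring made of C1, the methylene carbon and C5. C5 is the ring's carbonyl carbon, C1 bears an amino group and C6, and C6 now bears two hydroxyl groups and an amino group.

Gas phase, electronic energies, barriers from the minimum at the reactant end of the path; the geometries come from B3LYP-D3(BJ)/def2-SVP. This step's barrier is 75.1 kcal/mol at B3LYP/def2-SVP and 74.8 kcal/mol at B3LYP-D3(BJ)/def2-SVP: it moves by -0.3 kcal/mol. The 125 steps of its class computed alike show -0.6 kcal/mol in the median for that change, eight of ten between -1.5 kcal/mol and +0.1 kcal/mol: this step lies inside that span. Here the allowance outweighs the class's median move, -0.6 kcal/mol; what carries over to a next step computed alike is the barrier at B3LYP/def2-SVP plus the class's median, with an allowance of 0.9 kcal/mol, as an estimate of the barrier at B3LYP-D3(BJ)/def2-SVP: of the steps counted, eight of ten or more bear that out. 0.3 kcal/mol is this step's miss with nothing added, 0.3 kcal/mol its miss with the median added (75.1 kcal/mol gives 74.5 kcal/mol, against 74.8 kcal/mol at B3LYP-D3(BJ)/def2-SVP); the second is within the allowance. This step is one of the 125 steps counted.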